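`C[C@H:2]1[CH2:3][C:9](C2CC2)=[N:4]1`

A methyl group sits on C2 and a cyclopropyl group on C9 in `C[C@H:2]1[CH2:3][C:9](C2CC2)=[N:4]1`, while C3 between them is a methylene and N4 carries no substituent. The reactant contains a four-membered ring of three carbon atoms and one nitrogen atom. The reaction as drawn is `C[C@H:2]1[CH2:3][C:9](C2CC2)=[N:4]1>>C/[CH:2]=[N:4]\[C:9](C1CC1)=[CH2:3]`. Across it, C3-C2 breaks, C3-C9 rises to a double bond, N4-C2 rises to a double bond and C9-N4 drops to a single bond. On the right, the methyl group stays on C2, the cyclopropyl group stays on C9, and the atoms C2, N4, C9 and C3 form an open chain. As drawn, from left to right, this step is a four-electron ring opening of a 1-azetine.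

How high is the saddle point of this step? How does that height move from one kind of energy to the next, and from one level of theory to another? Where does the step end? A quoted barrier is tied to the kind of energy, zero, level and medium that stand with it, and all the numbers here belong to one and the same saddle point. Unless something else is named, an energy here is an electronic energy at ωB97M-V/def2-TZVP on geometries from B3LYP-D3(BJ)/def2-SVP in the gas phase, and a barrier is counted from the reactant at its lowest located minimum. The calculation finds a barrier of 41.2 kcal/mol in electronic energy above the reactant at its lowest located minimum at ωB97M-V/def2-TZVP//B3LYP-D3(BJ)/def2-SVP in the gas phase.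

The kinds of energy come next. Beside that starting value stands a barrier of 39.5 kcal/mol in electronic energy with zero-point energy above the reactant at its lowest located minimum at ωB97M-V/def2-TZVP//B3LYP-D3(BJ)/def2-SVP in the gas phase. The next entry is a barrier of 39.4 kcal/mol in enthalpy above the reactant at its lowest located minimum at ωB97M-V/def2-TZVP//B3LYP-D3(BJ)/def2-SVP in the gas phase. The enthalpy of activation is the enthalpy of the saddle point minus that of the reactant, which at constant pressure is the heat taken up in reaching the saddle point. Free energy enters with a barrier of 40.1 kcal/mol in free energy (harmonic, 1 atm) above the reactant at its lowest located minimum at ωB97M-V/def2-TZVP//B3LYP-D3(BJ)/def2-SVP in the gas phase. Another standard state gives a barrier of 40.1 kcal/mol in free energy (harmonic, 1 M) above the reactant at its lowest located minimum at ωB97M-V/def2-TZVP//B3LYP-D3(BJ)/def2-SVP in the gas phase. Another treatment of the low modes gives a barrier of 39.8 kcal/mol in free energy (low modes after Grimme, 1 atm) above the reactant at its lowest located minimum at ωB97M-V/def2-TZVP//B3LYP-D3(BJ)/def2-SVP in the gas phase. With both of these choices made, the calculation arrives at a barrier of 39.8 kcal/mol in free energy (low modes after Grimme, 1 M) above the reactant at its lowest located minimum at ωB97M-V/def2-TZVP//B3LYP-D3(BJ)/def2-SVP in the gas phase.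

What do other levels of theory give on the same geometries? With the saddle point and the minima on both sides kept as optimised at B3LYP-D3(BJ)/def2-SVP, the barrier in electronic energy above the reactant at its lowest located minimum in the gas phase comes to 37.7 kcal/mol at B3LYP-D3(BJ)/def2-SVP, 36.5 kcal/mol at B3LYP-D3(BJ)/def2-TZVP, 40.9 kcal/mol at M06-2X/def2-TZVP, 43.4 kcal/mol at ωB97X-D/def2-SVP and 41.2 kcal/mol at ωB97M-V/def2-TZVP. Each of these values can also be placed against the level of the geometries. First, in electronic energy in the gas phase, the change from B3LYP-D3(BJ)/def2-SVP to B3LYP-D3(BJ)/def2-TZVP//B3LYP-D3(BJ)/def2-SVP lowers the barrier, counted from the reactant at its lowest located minimum, by 1.2 kcal/mol. Then, in electronic energy in the gas phase, the change from B3LYP-D3(BJ)/def2-SVP to M06-2X/def2-TZVP//B3LYP-D3(BJ)/def2-SVP raises the barrier, counted from the reactant at its lowest located minimum, by 3.2 kcal/mol. Finally, in electronic energy in the gas phase, the change from B3LYP-D3(BJ)/def2-SVP to ωB97X-D/def2-SVP//B3LYP-D3(BJ)/def2-SVP raises the barrier, counted from the reactant at its lowest located minimum, by 5.7 kcal/mol.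

Continuum solvent comes last among the settings. Going from the gas phase to a conductor-like polarizable continuum model of acetonitrile at B3LYP-D3(BJ)/def2-SVP, in electronic energy, moves the barrier, counted from the reactant at its lowest located minimum, by 0.5 kcal/mol, which counts as about the same. Going from the gas phase to the SMD (solvation model based on density) continuum model of acetonitrile at B3LYP-D3(BJ)/def2-SVP, in electronic energy, raises the barrier, counted from the reactant at its lowest located minimum, by 1.3 kcal/mol. Going from the gas phase to a conductor-like polarizable continuum model of toluene at B3LYP-D3(BJ)/def2-SVP, in electronic energy, moves the barrier, counted from the reactant at its lowest located minimum, by 0.2 kcal/mol, which counts as about the same.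

There remains the place where the step leads. The step shows a reaction energy of -3.8 kcal/mol in electronic energy between the minima at the two ends of the path at B3LYP-D3(BJ)/def2-SVP in the gas phase. It also shows a reaction energy of 0.5 kcal/mol in electronic energy between the minima at the two ends of the path at ωB97M-V/def2-TZVP//B3LYP-D3(BJ)/def2-SVP in the gas phase.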